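`COC(=O)c1ccc([C@H:4]([CH3:3])[O:1][C:6](C)=[O:8])cc1>>COC(=O)c1ccc([CH:4]=[CH2:3])cc1.C[C:6](=[O:1])[OH:8]`

`CNC(=O)[C@@H:4]([CH3:3])[O:1][C:6](C)=[O:8]>>CNC(=O)[CH:4]=[CH2:3].C[C:6](=[O:1])[OH:8]`

As drawn, from left to right, either reaction is an ester pyrolysis (syn elimination of an acid from a carboxylic or carbonic ester).

The single change between the two structures lies at C4: the 4-(methoxycarbonyl)phenyl member carries there a benzene ring with a methyl ester opposite the point of attachment, and the methylcarbamoyl member carries an amide carbonyl whose nitrogen bears one methyl group and one hydrogen. The remaining reacting framework is common to both. Each reactant is an acetate ester of a secondary alcohol: C4 holds one hydrogen, the methyl carbon C3 and the ester oxygen O1, and O1 is joined to the acetyl carbon C6, whose carbonyl oxygen is O8. In both reactions the H3-O8 bond forms, and the H3-C3 and C4-O1 bonds break. C3-C4 rises to a double bond, O1-C6 rises to a double bond, and C6-O8 drops to a single bond. The reacting atoms H3, C3, C4, O1, C6 and O8 form a ring of six atoms at the transition state. The varied group is bonded directly to a reacting atom, C4, the carbon that gives up O1 and becomes one end of the new double bond. Its own atoms belong to no bond that forms or breaks. Both reactions give acetic acid, with O1 as its carbonyl oxygen and the former H3 on O8. The alkene of the 4-(methoxycarbonyl)phenyl member is a styrene with the methyl ester opposite the vinyl group; that of the methylcarbamoyl member is an acrylamide with a methyl group on nitrogen, and C3 is the methylene end in each.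

Electronic energy and the level B3LYP-D3(BJ)/def2-SVP apply to every barrier here; which barrier is the lower is said only for gaps over 1.0 kcal/mol; both media use one set of geometries, optimised in the gas phase; a barrier means, for both members, the height above the reactant at its lowest located minimum.

In the gas phase, the 4-(methoxycarbonyl)phenyl member has a barrier of 43.9 kcal/mol and the methylcarbamoyl member one of 48.2 kcal/mol; the gap is 4.3 kcal/mol, and the lower barrier is the 4-(methoxycarbonyl)phenyl member's.

For the 4-(methoxycarbonyl)phenyl member the barrier in a conductor-like polarizable continuum model of acetonitrile is 43.3 kcal/mol, for the methylcarbamoyl member it is 47.9 kcal/mol: the two lie 4.6 kcal/mol apart, and the 4-(methoxycarbonyl)phenyl member has the lower barrier.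

Set against the gas phase, the conductor-like model of acetonitrile moves the 4-(methoxycarbonyl)phenyl member's barrier by -0.6 kcal/mol and the methylcarbamoyl member's by -0.3 kcal/mol; the gap between the two, counted as the methylcarbamoyl member's barrier less the 4-(methoxycarbonyl)phenyl member's, changes from +4.3 kcal/mol to +4.6 kcal/mol, by 0.3 kcal/mol.

With 157 pairs of 169 reactions of this class counted, a gap moves by 0.6 kcal/mol in the median where a barrier moves by 0.6 kcal/mol (sizes alone), and by 1.4 kcal/mol or less in eight pairs of ten; counted over the 105 pairs whose gap is called in the gas phase: the same order in the conductor-like model of acetonitrile in 99, the other order in none, too close to call in 6; this pair is among those counted.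

Turning to a further pair of the class, carry the gap over from the gas phase to the conductor-like model of acetonitrile unchanged and allow 1.4 kcal/mol, which covers eight cases of ten; the barriers themselves move no further in this class: 0.6 kcal/mol in the median against 0.6 kcal/mol; how true the continuum model is lies outside these numbers.

For this pair the gap's move is 0.3 kcal/mol: within the 1.4 kcal/mol that covers eight cases of ten; and the order stands: the lower barrier is the 4-(methoxycarbonyl)phenyl member's in the gas phase and in the conductor-like model of acetonitrile.

How often such an estimate holds was counted on some computed cases of the class; for further cases it may hold less often.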